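Start where nothing has yet happened and ask only what the drawings allow. One partner is `C[C:2](C)=[N+:3]=[CH-:8]`: C2 carries two methyl groups and is drawn with a double bond to N3, which bears a formal positive charge and is drawn with a second double bond to C8, a carbon with one hydrogen and a formal negative charge. The other partner is `N[CH:7]=O`, in which C7 holds the amino group, the carbonyl oxygen and the hydrogen H7. The product is `C[C:2](C)([N:3]=[CH2:8])[C:7](N)=O`. Setting the drawings side by side gives the list of changes. C8-H7 forms. C2-C7 forms. C7-H7 breaks. The link from C2 to N3, drawn double at the start, is drawn single in the product, while N3 and C8 stay doubly bonded and C8 becomes a methylene end.

The drawings leave several things open. Does H7 leave C7 and reach C8 in one pass, or is there a halt on the way? Where on the path does the transition state lie? How high is it?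

Before any figure can be read, its meaning has to be fixed. For the bonds, by bond order is meant the Wiberg bond order in the IAO basis, by charge the IAO charge. For the energies, energies are given in electronic energy at B3LYP-D3(BJ)/def2-SVP in the gas phase, unless something else is named, and a barrier is counted from the complex of the two partners.

Now walk the path from the reactant end. The thing to check at a point on the climb is where H7 stands between its two carbons, and how distant C7 still is from C2: at 24% of the stretch of the path in which the bonds change the electronic energy at B3LYP-D3(BJ)/def2-SVP in the gas phase is 21.6 kcal/mol above the complex of the two partners, with C8-H7 at 1.74 Å (bond order 0.14), C2-C7 at 2.47 Å (0.10), C7-H7 at 1.14 Å (0.78).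

Next, the number of stages has to be known, and the calculation finds that the path has a single stage. Then the place of the summit: the transition state lies at 44% of the stretch of the path in which the bonds change. How does that place look when bond changes are the yardstick? Here judged by how far the bond changes have come, the transition state is early. And the two bonds that share H7, how do they compare at the summit? The computed bond orders say that at the transition state, C8-H7 and C7-H7 are about equally far along.

A sceptic also wants the midpoint of each change stated bond by bond. For the transfer, C8-H7 is half changed at 46% of the stretch of the path in which the bonds change, and C7-H7 is half changed at 47% of that stretch. For the carbon-carbon link, C2-C7 is half changed at 54% of that stretch.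

What does the summit cost? The optimised saddle point stands for a barrier of 29.6 kcal/mol in electronic energy above the complex of the two partners at B3LYP-D3(BJ)/def2-SVP in the gas phase. A second treatment of the same geometries yields a barrier of 31.3 kcal/mol in electronic energy above the complex of the two partners at ωB97M-V/def2-TZVP//B3LYP-D3(BJ)/def2-SVP in the gas phase.

What remains is the product end. Look there at whether H7 has settled on C8, and at what length C2-C7 has: at 96% of the stretch of the path in which the bonds change the electronic energy at B3LYP-D3(BJ)/def2-SVP in the gas phase is 18.0 kcal/mol below the complex of the two partners, with C8-H7 at 1.11 Å (bond order 0.92), C2-C7 at 1.86 Å (0.77), C7-H7 at 2.21 Å (0.02).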